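`C=C/[CH:7]=[CH:5]\[CH:8]=[CH:2]/[CH2:4]c1ccc(F)cc1>>C=C[CH2:7]/[CH:5]=[CH:8]\[CH:2]=[CH:4]\c1ccc(F)cc1`

`C=C/[CH:7]=[CH:5]\[CH:8]=[CH:2]/[CH2:4]F>>C=C[CH2:7]/[CH:5]=[CH:8]\[CH:2]=[CH:4]\F`

The two reactions drawn here belong to one class: read from left to right, each is a [1,5]-sigmatropic hydrogen shift.

Same in the 4-fluorophenyl member and the fluoro member: an open seven-carbon chain with three conjugated double bonds. Reading along it, there is an unlabelled vinyl end, then the double bond C5-C7, then the double bond C2-C8, and at the other end the saturated carbon C4, which carries H4, a second hydrogen and the varied group. H4 shifts along the chain from C4 to C7: H4-C4 breaks and H4-C7 forms in the same step. C5-C7 drops to a single bond, C2-C8 drops to a single bond, C8-C5 rises to a double bond and C4-C2 rises to a double bond. The one difference is the group on C4: a benzene ring bonded through one ring carbon, with fluorine para to that carbon, in the 4-fluorophenyl member, and a single fluorine atom in the fluoro member. Either way the group sits directly on a reacting atom, the carbon whose bond to H4 breaks. Each product is again an open chain: vinyl end, C7 as a saturated carbon, then a conjugated diene ending in C4, which keeps its group and now stands in a double bond.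

All barriers here are electronic energies from one level, B3LYP-D3(BJ)/def2-SVP; a gap is called only where it is larger than 1.0 kcal/mol; the geometries come from the gas phase for both media; the two barriers have the same kind of zero: the reactant at its lowest located minimum. In the gas phase one finds a barrier of 35.9 kcal/mol for the 4-fluorophenyl member and of 37.2 kcal/mol for the fluoro member; the 4-fluorophenyl member's is the lower by 1.3 kcal/mol. For the 4-fluorophenyl member the barrier in a conductor-like polarizable continuum model of acetonitrile is 36.8 kcal/mol, for the fluoro member it is 38.4 kcal/mol; the 4-fluorophenyl member's is the lower by 1.6 kcal/mol. Between the gas phase and the conductor-like model of acetonitrile the two barriers move by +0.9 kcal/mol (the 4-fluorophenyl member) and +1.2 kcal/mol (the fluoro member); taken as the fluoro member's barrier less the 4-fluorophenyl member's, the gap is +1.3 kcal/mol in the gas phase and +1.6 kcal/mol in the conductor-like model of acetonitrile, a move of 0.3 kcal/mol. For the 155 pairs counted in this class, which 114 reactions make up, barriers move by 0.4 kcal/mol in the median, gaps by 0.2 kcal/mol, each taken without its sign; in eight of ten pairs the gap moves by 0.6 kcal/mol at most; among the 61 pairs with a called gap in the gas phase the order is the same in the conductor-like model of acetonitrile for 56, the other way round for none and too close to call for 5; the count takes in this pair too. Should a further pair of this class come up, carry the gap over from the gas phase to the conductor-like model of acetonitrile unchanged and allow 0.6 kcal/mol, which covers eight cases of ten; against a gap's 0.2 kcal/mol, a barrier's own median move is 0.4 kcal/mol: twice as much or more; what is counted is what the change of medium does to a pair's gap, not the error of the continuum model. This pair's gap moves by 0.3 kcal/mol, within the allowance of 0.6 kcal/mol; and the order stands: the lower barrier is the 4-fluorophenyl member's in the gas phase and in the conductor-like model of acetonitrile.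

How often such an estimate holds was counted on some computed cases of the class; for further cases it may hold less often.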